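On the first molecule, `C/[C:7](=[S+:3]\[O-:5])c1c(F)c(F)c(F)c(F)c1F`, C7 carries a methyl group and a pentafluorophenyl ring, a benzene ring with fluorine on all five open positions. C7 is also joined by a double bond to S3. S3 bears a formal positive charge and holds O5, which bears a formal negative charge. Its partner, `[CH:8]#[C:1]C(F)(F)F`, is a small molecule built around one triple bond between two carbons. C1, at one end of that triple bond, carries the trifluoromethyl group, and C8, at the other end, carries a hydrogen.

The drawn reaction is `C/[C:7](c1c(F)c(F)c(F)c(F)c1F)=[S+:3]\[O-:5].FC(F)(F)[C:1]#[CH:8]>>C[C@@:7]1(c2c(F)c(F)c(F)c(F)c2F)[S:3][O:5][C:1](C(F)(F)F)=[CH:8]1`. The new bond C7-C8 forms between the carbon with the methyl group and the carbon with the hydrogen. The new bond O5-C1 forms between the oxygen and the carbon with the trifluoromethyl group. In the same step, C7-S3 drops to a single bond and C8-C1 drops to a double bond.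

The product, `C[C@:7]1(c2c(F)c(F)c(F)c(F)c2F)[CH:8]=[C:1](C(F)(F)F)[O:5][S:3]1`, is drawn with no formal charges and has one new five-membered ring, made of three carbons, one sulfur and one oxygen. Going round it from the sulfur, the atoms run S3, O5, C1, C8, C7 and back to S3. The methyl group and the pentafluorophenyl ring both stay on C7, which is now a ring carbon with four different neighbours and is drawn as one mirror form. The trifluoromethyl group stays on C1, next to the ring oxygen. The hydrogen stays on C8, and the ring's one double bond joins these two carbons.

43 reactions that we have computed ourselves make up a card of this reaction's class: each, as drawn, a 1,3-dipolar cycloaddition of a sulfine (a thiocarbonyl oxide) to an alkyne, each with a path that joins its two ends; all of them are computed here along the path that bonds the substituted carbon of the alkyne to the oxygen end of the dipole, and vary in the group trans to the oxygen on the thiocarbonyl S-oxide's methyl-bearing carbon and in the group on the triple bond; of this reaction the same holds, and the card was counted without it. A barrier counts from the separated molecules; all energies are electronic, at ωB97M-V/def2-TZVP//B3LYP-D3(BJ)/def2-SVP in the gas phase. Eight of ten barriers of the card lie between 18.5 kcal/mol and 23.8 kcal/mol; the median, 21.2 kcal/mol, is the estimate for this reaction. The card's test on itself: each member is left out in turn and given the median of the others; the mean absolute error is 1.7 kcal/mol, and 60% of the estimates lie within two kcal/mol. This reaction's calculated barrier is 22.0 kcal/mol. This barrier lies inside the span in which eight of ten of the card's barriers lie. The estimate came out 0.8 kcal/mol too low, a miss smaller than the card's mean error of 1.7 kcal/mol. At the saddle point, for C7-C8 the card's middle eight tenths run from 2.06 Å to 2.26 Å; the median of all, 2.12 Å, is the estimate; the calculated length, 2.30 Å, lies 0.18 Å from it; for O5-C1 the card's middle eight tenths run from 2.08 Å to 2.44 Å; the median of all, 2.28 Å, is the estimate; the calculated length, 2.05 Å, lies 0.23 Å from it. Which of the two forming bonds is the longer, the estimate has wrong: it says O5-C1, the calculation C7-C8. By how far its bonds have changed, this is an early transition state.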